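`[CH2:3]=[CH:4][CH:1]=[CH2:5].O=C[C:2](F)=[CH2:9]`

On C2 of `[CH2:9]=[C:2](F)C=O` sit a fluorine atom and a formyl group, and C2 is joined by a double bond to C9, a methylene end with no substituent. The two methylene ends of `[CH2:3]=[CH:4][CH:1]=[CH2:5]`, C3 and C5, carry no substituent either, and its inner carbons, C4 and C1, bear hydrogen alone. The two molecules combine as drawn in `[CH2:3]=[CH:4][CH:1]=[CH2:5].O=C[C:2](F)=[CH2:9]>>O=C[C@@:2]1(F)[CH2:5][CH:1]=[CH:4][CH2:3][CH2:9]1`. As drawn, from left to right, this step is a Diels-Alder reaction. Two new bonds form, C3-C9 and C5-C2. C4-C1 rises to a double bond, while C3-C4, C1-C5 and C9-C2 drop to single bonds. The product `O=C[C@@:2]1(F)[CH2:5][CH:1]=[CH:4][CH2:3][CH2:9]1` is a six-membered ring with the fluorine atom and the formyl group both on C2. The transition state discussed here is endo, with the formyl group s-cis to the reacting C9-C2 double bond.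

The forecaster reasoned that the aldehyde group would lower the acceptor orbital of the dienophile. It thought that the fluorine on C2 would slightly dampen that activation. The barrier should then lie a little above that of the same dienophile lacking fluorine and below that of unactivated ethylene. The forecaster reasoned that turning two pi bonds into two sigma bonds should be strongly exothermic. It thought that the fluorinated quaternary carbon and the lost conjugation of the dienophile would trim this only slightly.

The setting, unless another is named: electronic energy, ωB97M-V/def2-TZVP//B3LYP-D3(BJ)/def2-SVP, the gas phase, with a barrier measured from the separated molecules. The calculation arrives at a barrier of 17.3 kcal/mol at ωB97M-V/def2-TZVP//B3LYP-D3(BJ)/def2-SVP in the gas phase, in electronic energy, above the separated molecules. The blind forecast of 16.0 kcal/mol for the barrier in electronic energy above the separated molecules at ωB97M-V/def2-TZVP//B3LYP-D3(BJ)/def2-SVP in the gas phase was 1.3 kcal/mol too low, which counts as a hit.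

One saddle point can carry several such numbers, depending on the kind of energy quoted. With zero-point energy included, the climb comes to a barrier of 19.2 kcal/mol at ωB97M-V/def2-TZVP//B3LYP-D3(BJ)/def2-SVP in the gas phase, in electronic energy with zero-point energy, above the separated molecules. Enthalpy comes next, with a barrier of 18.3 kcal/mol at ωB97M-V/def2-TZVP//B3LYP-D3(BJ)/def2-SVP in the gas phase, in enthalpy, above the separated molecules. The free energy of activation is the difference in free energy between the transition state and the starting molecules, and it is the quantity that enters a rate expression. The harmonic treatment yields a barrier of 31.6 kcal/mol at ωB97M-V/def2-TZVP//B3LYP-D3(BJ)/def2-SVP in the gas phase, in free energy (harmonic, 1 atm), above the separated molecules. Handling the low modes after Grimme leads to a barrier of 32.0 kcal/mol at ωB97M-V/def2-TZVP//B3LYP-D3(BJ)/def2-SVP in the gas phase, in free energy (low modes after Grimme, 1 atm), above the separated molecules. The standard state is the remaining choice, and the harmonic treatment on the molar scale stands at a barrier of 29.7 kcal/mol at ωB97M-V/def2-TZVP//B3LYP-D3(BJ)/def2-SVP in the gas phase, in free energy (harmonic, 1 M), above the separated molecules. The Grimme treatment on that scale comes to a barrier of 30.1 kcal/mol at ωB97M-V/def2-TZVP//B3LYP-D3(BJ)/def2-SVP in the gas phase, in free energy (low modes after Grimme, 1 M), above the separated molecules.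

The geometries now stay as they are while the level changes. The barrier in electronic energy above the separated molecules in the gas phase, always with the saddle point and the minima on both sides as optimised at B3LYP-D3(BJ)/def2-SVP, comes to 9.6 kcal/mol at B3LYP-D3(BJ)/def2-SVP, 17.2 kcal/mol at B3LYP/6-31G(d), 14.0 kcal/mol at M06-2X/6-311+G(d,p), 7.8 kcal/mol at PBE0-D3(BJ)/def2-SVP and 17.3 kcal/mol at ωB97M-V/def2-TZVP. In the first comparison, set against B3LYP-D3(BJ)/def2-SVP, B3LYP/6-31G(d)//B3LYP-D3(BJ)/def2-SVP raises the barrier, counted from the separated molecules, by 7.6 kcal/mol; both barriers are in electronic energy in the gas phase. In the second, set against B3LYP-D3(BJ)/def2-SVP, M06-2X/6-311+G(d,p)//B3LYP-D3(BJ)/def2-SVP raises the barrier, counted from the separated molecules, by 4.4 kcal/mol; both barriers are in electronic energy in the gas phase. In the third, set against B3LYP-D3(BJ)/def2-SVP, PBE0-D3(BJ)/def2-SVP//B3LYP-D3(BJ)/def2-SVP lowers the barrier, counted from the separated molecules, by 1.8 kcal/mol; both barriers are in electronic energy in the gas phase.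

A continuum medium is the remaining change. Going from the gas phase to a conductor-like polarizable continuum model of toluene at B3LYP-D3(BJ)/def2-SVP, in electronic energy, moves the barrier, counted from the separated molecules, by 0.5 kcal/mol: the two values count as about the same. Next, going from the gas phase to a conductor-like polarizable continuum model of acetonitrile at B3LYP-D3(BJ)/def2-SVP, in electronic energy, moves the barrier, counted from the separated molecules, by 1.0 kcal/mol: the two values count as about the same. Then, going from the gas phase to the SMD (solvation model based on density) continuum model of acetonitrile at B3LYP-D3(BJ)/def2-SVP, in electronic energy, lowers the barrier, counted from the separated molecules, by 1.7 kcal/mol.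

The path ends in the ring. It closes with a -48.4 kcal/mol reaction energy at ωB97M-V/def2-TZVP//B3LYP-D3(BJ)/def2-SVP in the gas phase, in electronic energy, between the minima at the two ends of the path. The geometry's own level has a -44.7 kcal/mol reaction energy at B3LYP-D3(BJ)/def2-SVP in the gas phase, in electronic energy, between the minima at the two ends of the path. The separated molecules show a -49.5 kcal/mol reaction energy at ωB97M-V/def2-TZVP//B3LYP-D3(BJ)/def2-SVP in the gas phase, in electronic energy, between the separate, relaxed molecules of the two sides. The blind forecast of -40.0 kcal/mol for the reaction energy in electronic energy between the separate, relaxed molecules of the two sides at ωB97M-V/def2-TZVP//B3LYP-D3(BJ)/def2-SVP in the gas phase was 9.5 kcal/mol too high.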